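Which bonds are made and broken in the step `FC(F)(F)C[C:9](CC(F)(F)F)=[O+:8][O-:3].[OH2:5]>>FC(F)(F)C[C:9](CC(F)(F)F)([O:8][OH:3])[OH:5]`, and what is each molecule on its two sides?

The step drawn here, read from left to right, is an addition of the O-H bond of a single water or alcohol molecule across a carbonyl oxide, computed in the gas phase.

C9-O5 and O3-H5 have to be made, and O5-H5 has to be broken. The left side holds two molecules. One is the carbonyl oxide `[O-:3][O+:8]=[C:9](CC(F)(F)F)CC(F)(F)F`, in which C9, O8 and O3 form a chain. C9-O8 is drawn as a double bond, O8 carries a formal positive charge, and O3, the end of the chain, carries a formal negative charge. On C9 stand two trifluoroethyl groups, each joined through its methylene carbon and ending in a trifluoromethyl group. The other molecule is water, `[OH2:5]`, whose oxygen O5 bears H5 and one unnamed hydrogen. The right side holds a single molecule, `[OH:3][O:8][C:9]([OH:5])(CC(F)(F)F)CC(F)(F)F`, which has no formal charges. In this product, O5 is bonded to C9 and forms a hydroxyl group with the unnamed hydrogen. The former H5 is bonded to O3, and the chain through O8 ends in a hydroperoxy group. C9-O8 drops to a single bond. C9 has three neighbours on the left side and four on the right, with O5 as the new one. The hydroxyl group and the hydroperoxy group therefore stand on the same carbon.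

The level is B3LYP-D3(BJ)/def2-SVP in the gas phase, for geometries and harmonic frequencies too; the class is one in which two molecules become one; for both reaction energies the reactant side's energy is taken off the product side's: a difference between the separate, relaxed molecules of the two sides; each species counts as an ideal gas at 1 atm, 298.15 K.

A correction of +15.8 kcal/mol leads from this step's reaction energy of -49.6 kcal/mol in electronic energy to -33.8 kcal/mol in free energy.

By itself the entropy term is +12.6 kcal/mol: of two molecules' translation and rotation only one molecule's is left in the product; the rest of the correction, +3.2 kcal/mol, is zero-point energy and thermal enthalpy.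

Over 22,021 computed steps of every class in which two molecules become one (up to 28 non-hydrogen atoms), the correction has a median of +18.1 kcal/mol, and four in five lie between +16.1 kcal/mol and +19.7 kcal/mol; for a similar step of a class not counted here: add 18.1 kcal/mol to its electronic reaction energy; margin 2.0 kcal/mol. That margin comes from the classes counted, most of them cycloadditions, and does not hold for every class: many steps that join two molecules add only about 15 kcal/mol.

The 95 steps counted for this class have their median correction at +15.4 kcal/mol, and four in five of the corrections lie between +13.6 kcal/mol and +16.6 kcal/mol; the step told here stands inside that range.

The reaction energy in free energy of a further step of this class is estimated by its electronic reaction energy plus 15.4 kcal/mol, the margin being 1.8 kcal/mol (how far that range reaches from its median); what the margin covers is the correction's spread, not the error of a reaction energy.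

The coarser rule, worked on this step, gives -31.5 kcal/mol where the calculation has -33.8 kcal/mol: 2.3 kcal/mol apart, outside the coarser rule's margin of 2.0 kcal/mol.

The class's rule on this step: -49.6 kcal/mol plus 15.4 kcal/mol gives -34.2 kcal/mol, 0.4 kcal/mol from the computed -33.8 kcal/mol, inside the class's margin of 1.8 kcal/mol; the nearer estimate is the class's.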